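Notes to self on this pair of ring openings.

`C1CC([C@@H:5]2[CH:3]=[CH:9][CH2:1]2)C1>>C1CC(/[CH:5]=[CH:3]/[CH:9]=[CH2:1])C1`

`CC(C)(C)O[C@H:5]1[CH:3]=[CH:9][CH2:1]1>>CC(C)(C)O/[CH:5]=[CH:3]/[CH:9]=[CH2:1]`

As drawn, from left to right, either reaction is an electrocyclic ring opening of a cyclobutene.

The single change between the two structures is the group on C5: a cyclobutyl ring, attached through one of its carbons, in the cyclobutyl member, and a tert-butoxy group, attached through its oxygen, in the tert-butoxy member. Each reactant is a four-membered carbon ring, running C5, C3, C9, C1, with a double bond at C3-C9 and a methylene at C1; C5 carries one hydrogen plus the group. In both members C5-C1 breaks, and no bond forms between atoms that were unbonded. C3-C9 drops to a single bond. C5-C3 rises to a double bond, and C9-C1 rises to a double bond. The group sits directly on a reacting atom, the one that loses its bond to C1. Each product is an open four-carbon diene with a methylene end at C1 and the group still on C5, drawn trans across C5-C3.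

For either member a barrier is the height above the reactant at its lowest located minimum; the kind of energy and the level stay the same throughout: electronic energy, at B3LYP-D3(BJ)/def2-SVP; one set of geometries, from the gas phase, serves both media; a gap is called only where it is larger than 1.0 kcal/mol.

In the gas phase the calculation gives 33.1 kcal/mol for the cyclobutyl member and 23.4 kcal/mol for the tert-butoxy member; the tert-butoxy member's is the lower by 9.7 kcal/mol.

In a conductor-like polarizable continuum model of acetonitrile one finds a barrier of 32.7 kcal/mol for the cyclobutyl member and of 23.2 kcal/mol for the tert-butoxy member; the gap is 9.5 kcal/mol, and the lower barrier is the tert-butoxy member's.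

Between the gas phase and the conductor-like model of acetonitrile the two barriers move by -0.4 kcal/mol (the cyclobutyl member) and -0.2 kcal/mol (the tert-butoxy member); the gap, the tert-butoxy member's barrier less the cyclobutyl member's, goes from -9.7 kcal/mol to -9.5 kcal/mol: a move of 0.2 kcal/mol.

For the 177 pairs counted in this class, which 120 reactions make up, a barrier's move has a median size of 0.2 kcal/mol, a gap's move one of 0.2 kcal/mol, and eight of ten gaps move by no more than 0.4 kcal/mol; of the 110 pairs whose gap is called in the gas phase, the order is kept in the conductor-like model of acetonitrile by 108, turned round by none and too close to call for 2; this pair is among those counted.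

Should a further pair of this class come up, the gap in the conductor-like model of acetonitrile is estimated as the gap in the gas phase, plus or minus 0.4 kcal/mol in eight cases of ten; a barrier by itself moves by 0.2 kcal/mol in the median, no further than a gap (0.2 kcal/mol); what is counted is how the change of medium carries through a pair, not the error of the continuum model.

This pair's gap moves by 0.2 kcal/mol, within the 0.4 kcal/mol that eight of ten keep; and the order stands: the lower barrier is the tert-butoxy member's in the gas phase and in the conductor-like model of acetonitrile.

How often such an estimate holds was counted on some computed cases of the class; for further cases it may hold less often.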